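Take the reaction as drawn, `O=[C:7]1[C@H:2]2[CH:8]=[C:1](c3ccccc3)[C@@H:5]([O:6]1)[C:3](Br)=[CH:10]2>>O=[C:7]=[O:6].Br[c:3]1[cH:5][c:1](-c2ccccc2)[cH:8][cH:2][cH:10]1`, and begin with the groups on and beside the reacting atoms. As drawn, from left to right, this step is a retro-Diels-Alder loss of carbon dioxide from the bicyclic adduct of a 2-pyrone and an alkyne. What sits at C2? You find one hydrogen, the carbonyl carbon C7, and the two alkene carbons C8 and C10, each of which bears one hydrogen as well. And at C5? You find one hydrogen, the ring oxygen O6, and the alkene carbons C1 and C3; here C1 bears the phenyl group and C3 bears the bromine. How is the skeleton built? C2 and C5 are its two bridgeheads, joined by three bridges of two atoms each: the lactone bridge of C7 and O6, the double bond between C8 and C1, and the double bond between C3 and C10. Every ring of this skeleton has six atoms. Which bonds must go? Two break, C2-C7 and C5-O6, and they are the two bonds that tie the lactone bridge to the bridgeheads. That bridge departs as carbon dioxide: C7 still bears its carbonyl oxygen, and O6-C7 rises to a double bond. What is new in the other product? It has a benzene ring made of C2, C8, C1, C5, C3 and C10, where C2 and C5 each now bear a hydrogen and two ring neighbours. C2-C8, C2-C10, C1-C5 and C5-C3 gain double-bond character, while C8-C1 and C10-C3 stop being isolated double bonds and become bonds of that ring. Electronic energies in the gas phase, barriers from the reactant at its lowest located minimum; both levels on geometries from B3LYP-D3(BJ)/def2-SVP. Between B3LYP/def2-SVP and B3LYP-D3(BJ)/def2-SVP this step's barrier moves by -0.1 kcal/mol: from 16.7 kcal/mol to 16.6 kcal/mol. In its class, 357 steps computed alike, the same change comes to -0.4 kcal/mol in the median and to between -0.7 kcal/mol and -0.1 kcal/mol in eight of ten: this step lies at the upper edge of that span. For a next step of this class computed alike, add the class's median to its barrier at B3LYP/def2-SVP and allow 0.3 kcal/mol either way for the barrier at B3LYP-D3(BJ)/def2-SVP: eight of ten or more of the counted steps lay inside. On this step itself the barrier at B3LYP/def2-SVP lies 0.1 kcal/mol from the one at B3LYP-D3(BJ)/def2-SVP; the median added brings it to 16.3 kcal/mol, 0.3 kcal/mol away: within the allowance; for this one step adding the median widens the miss. This step is one of the 357 steps counted.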